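`O=[C:11]1[O:8][C@@H:7]2[CH:6]=[CH:5][C@@:2]1(Cl)[C:1](c1ccccn1)=[CH:9]2`

Two bonds have to break here, C2-C11 and C7-O8, and no two unbonded atoms have to join: `O=[C:11]1[O:8][C@@H:7]2[CH:6]=[CH:5][C@@:2]1(Cl)[C:1](c1ccccn1)=[CH:9]2>>O=[C:11]=[O:8].Cl[c:2]1[cH:5][cH:6][cH:7][cH:9][c:1]1-c1ccccn1`. As drawn, from left to right, this step is a retro-Diels-Alder loss of carbon dioxide from the bicyclic adduct of a 2-pyrone and an alkyne. What do you have on the left? You have one bicyclic molecule with its bridgeheads at C2 and C7. Three bridges of two atoms each link them: C5 and C6, drawn with a double bond between them; C1 and C9, drawn the same way; and C11 and O8, an ester link with C11 as its carbonyl carbon. What sits at the reacting atoms? C2 carries a chlorine atom and C7 carries a hydrogen. C1, the neighbour of C2 in one bridge, carries a pyridine ring, joined through the carbon next to that ring's nitrogen. And on the right? You now have two separate molecules. C11, with its carbonyl oxygen and O8, is carbon dioxide, and O8-C11 rises to a double bond. The six carbons C1, C2, C5, C6, C7 and C9 make up a benzene ring, with the chlorine on C2 and the pyridine ring on C1, two neighbouring ring positions. What has become of the bonds in that ring? C5-C6 and C1-C9 are drawn double on the left and are bonds of the benzene ring on the right. C2-C5, C2-C1, C6-C7 and C7-C9 are drawn single on the left and gain double-bond character. Which neighbours do the bridgeheads have on the right? C2 has the chlorine, C1 and C5, and C7 has its hydrogen, C6 and C9. All energies are electronic energies in the gas phase; the two levels differ in how the energy is computed, not in the structures: the geometries are those of B3LYP-D3(BJ)/def2-SVP; by reaction energy is meant the difference between the separate, relaxed molecules of the two sides. For this step the calculation gives a reaction energy of -50.9 kcal/mol at M06-2X/def2-TZVP and of -48.0 kcal/mol at ωB97M-V/def2-TZVP, a shift of +2.9 kcal/mol. For this class (367 counted steps), the same change of level shifts the reaction energy by +2.7 kcal/mol in the median, by +2.4 kcal/mol to +3.2 kcal/mol in eight of ten; this step is among those counted and lies inside that span. On a further step of the class, add 2.7 kcal/mol to the value at M06-2X/def2-TZVP, and the result estimates that step's reaction energy at ωB97M-V/def2-TZVP, give or take 0.5 kcal/mol (how far that span reaches from its median); that margin is on the change of level alone. Worked on this step, -50.9 kcal/mol plus 2.7 kcal/mol makes -48.2 kcal/mol, against -48.0 kcal/mol at ωB97M-V/def2-TZVP; the two values lie 0.2 kcal/mol apart, inside the margin.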